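The ring of atoms in which the bonds change has six members at the saddle point of this step: `CO/[CH:7]=[CH:3]/[CH:2]=[CH2:6].CCOC(=O)[C:8]#[CH:5]>>CCOC(=O)[C:8]1=[CH:5][C@@H:7](OC)[CH:3]=[CH:2][CH2:6]1`. Around that ring the atoms run C6, C2, C3, C7, C5, C8. The first four belong to the molecule with the methoxy group, which stands on C7. C5 and C8 belong to the molecule with the ester group, which stands on C8.

Which bonds change around the ring? Two bonds form: C6-C8 and C7-C5. Each of C6-C2 and C3-C7 drops to a single bond, and C2-C3 rises to a double bond. C8-C5 is drawn triple on the left and double on the right. As drawn, from left to right, this step is a Diels-Alder reaction with an alkyne as the dienophile. Turning an acyl group about its bond to the alkyne carbon can give more than one saddle point, and only one of them is given here, so its barrier is not shown to be the lowest; in a check of twelve reactions of ester and ketone alkynes (b3lyp-d3bj with def2-svp, three starts each, one group turned) two or three were found, the next about as high as the lowest on ten.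

Where do the structures behind the energies come from? The saddle point and the minima on both sides were optimised at B3LYP-D3(BJ)/def2-SVP in the gas phase, and every other level is a single point on those geometries. How far does the barrier of this one saddle point shift from that level to each of the others, and where does it then stand? What follows is electronic energy at B3LYP-D3(BJ)/def2-SVP in the gas phase, with each barrier counted from the separated molecules, wherever nothing else is named.

For the first single point, set against B3LYP-D3(BJ)/def2-SVP, B3LYP/6-31G(d)//B3LYP-D3(BJ)/def2-SVP raises the barrier, counted from the separated molecules, by 8.0 kcal/mol; both barriers are in electronic energy in the gas phase. For the second, set against B3LYP-D3(BJ)/def2-SVP, M06-2X/6-311+G(d,p)//B3LYP-D3(BJ)/def2-SVP raises the barrier, counted from the separated molecules, by 3.8 kcal/mol; both barriers are in electronic energy in the gas phase. The third has the functional of the second with another basis set, and here set against B3LYP-D3(BJ)/def2-SVP, M06-2X/def2-TZVP//B3LYP-D3(BJ)/def2-SVP raises the barrier, counted from the separated molecules, by 5.2 kcal/mol; both barriers are in electronic energy in the gas phase. For the last single point, set against B3LYP-D3(BJ)/def2-SVP, PBE0-D3(BJ)/def2-TZVP//B3LYP-D3(BJ)/def2-SVP moves the barrier, counted from the separated molecules, by 0.4 kcal/mol: the two values count as about the same; both barriers are in electronic energy in the gas phase.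

With the shifts settled, how high is the barrier itself at each level? In the same order of levels, keeping the structures of the saddle point and of the minima on both sides as B3LYP-D3(BJ)/def2-SVP gave them, the barrier in electronic energy above the separated molecules in the gas phase is 13.0 kcal/mol at B3LYP-D3(BJ)/def2-SVP, 21.0 kcal/mol at B3LYP/6-31G(d), 16.8 kcal/mol at M06-2X/6-311+G(d,p), 18.2 kcal/mol at M06-2X/def2-TZVP and 13.4 kcal/mol at PBE0-D3(BJ)/def2-TZVP.

One question remains: what separates the two sides of the step at these levels? The level of the geometries comes to a reaction energy of -66.2 kcal/mol between the separate, relaxed molecules of the two sides, in electronic energy at B3LYP-D3(BJ)/def2-SVP in the gas phase. The first single point has a reaction energy of -59.6 kcal/mol between the separate, relaxed molecules of the two sides, in electronic energy at B3LYP/6-31G(d)//B3LYP-D3(BJ)/def2-SVP in the gas phase. The second has a reaction energy of -64.4 kcal/mol between the separate, relaxed molecules of the two sides, in electronic energy at M06-2X/6-311+G(d,p)//B3LYP-D3(BJ)/def2-SVP in the gas phase. The third has a reaction energy of -62.3 kcal/mol between the separate, relaxed molecules of the two sides, in electronic energy at M06-2X/def2-TZVP//B3LYP-D3(BJ)/def2-SVP in the gas phase. The last has a reaction energy of -69.4 kcal/mol between the separate, relaxed molecules of the two sides, in electronic energy at PBE0-D3(BJ)/def2-TZVP//B3LYP-D3(BJ)/def2-SVP in the gas phase.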